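`C[N+:1]([C-:7](Oc1ccccc1)[CH:9]=[CH2:6])=[CH2:3]`

The bonds at stake are C3-C6, C7-C9, N1-C3 and C9-C6, and you can read all four off the labels here: `C[N+:1]([C-:7](Oc1ccccc1)[CH:9]=[CH2:6])=[CH2:3]>>C[N:1]1[C:7](Oc2ccccc2)=[CH:9][CH2:6][CH2:3]1`. The step drawn here, read from left to right, is a 1,5-electrocyclisation of a C-vinyl azomethine ylide.

What does the reactant look like? N1 carries a positive formal charge and three substituents: a methyl group, the methylene end C3, joined to it by a double bond, and C7. C7 carries the negative formal charge, and it bears a phenoxy group as well as the vinyl group, whose inner carbon is C9 and whose methylene end is C6. So the atoms run C3, N1, C7, C9, C6, an open chain of five with a methylene carbon at each end.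

Which bond has to be made? C3-C6 forms, and it joins those two methylene ends. Which bonds have to be broken? None comes apart outright; three bonds change their order instead. N1-C3 drops to a single bond, C9-C6 drops to a single bond, and C7-C9 rises to a double bond.

And the hydrogens? C3 and C6 each carry two, C9 carries one and C7 none, on both sides of the arrow.

What is new in the product? It is a neutral five-membered ring of N1, C7, C9, C6 and C3, closed by the new bond: C3 and C6 are now adjacent methylene carbons, the ring's one double bond lies between C7 and C9, C7 bears the phenoxy group and N1 bears the methyl group.

The geometries come from B3LYP-D3(BJ)/def2-SVP; the barriers, electronic energies in the gas phase, count from the reactant at its lowest located minimum. 11.7 kcal/mol at B3LYP-D3(BJ)/def2-SVP, 9.8 kcal/mol at ωB97M-V/def2-TZVP: this step's barrier moves by -1.9 kcal/mol between the two. Eight of ten of the 93 steps of its class computed alike show a move between -1.9 kcal/mol and -0.6 kcal/mol, with a median of -1.6 kcal/mol: this step lies at the lower edge of that span. What to allow for on a next step of this class computed alike: 1.0 kcal/mol around the barrier at B3LYP-D3(BJ)/def2-SVP with the class's median added, as in eight of ten or more of these steps. For this step the sum is 10.1 kcal/mol and the barrier at ωB97M-V/def2-TZVP 9.8 kcal/mol: 0.3 kcal/mol apart, within the allowance; with nothing added the two barriers lie 1.9 kcal/mol apart; this step is one of the 93 steps counted.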